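Start with the drawing, and see which groups sit on the reacting atoms: `C/[C:1](C(=O)C(F)(F)F)=[S+:6]\[O-:9].C[C:5]#[C:2]c1ncco1>>C[C@:1]1(C(=O)C(F)(F)F)[S:6][O:9][C:5](C)=[C:2]1c1ncco1`. What do you find on C1? A methyl group and a carbonyl group that carries a trifluoromethyl group, and C1 is double-bonded to S6, which holds O9. S6 bears a formal positive charge and O9 a formal negative one. And on the other molecule? C2 and C5 share a triple bond; C5 carries a methyl group, and C2 carries a five-membered ring with one oxygen and one nitrogen.

Which bonds must form? C1-C2 forms, O9-C5 forms, and a five-membered ring closes through C1, S6, O9, C5 and C2. C1-S6 drops to a single bond, and C2-C5 is drawn double in the product. As drawn, from left to right, this step is a 1,3-dipolar cycloaddition of a sulfine (a thiocarbonyl oxide) to an alkyne. This sulfine has two forms, and this step starts from the one with the larger group on carbon across from the oxygen; its barrier and reaction energy count from that form alone.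

So what is open? How high is the saddle point between these ends? Which of its several barriers do you quote, and where does the step lead?

One convention comes before any energy: unless the sentence names something else, read every energy as electronic energy at ωB97M-V/def2-TZVP on geometries from B3LYP-D3(BJ)/def2-SVP in the gas phase and every barrier as measured from the complex of the two partners. How high, then? The calculation gives a 29.8 kcal/mol barrier at ωB97M-V/def2-TZVP//B3LYP-D3(BJ)/def2-SVP in the gas phase, in electronic energy, above the complex of the two partners. Now walk through the other kinds of energy, one at a time.

What happens with the zero-point energy included? The same saddle point has a 30.0 kcal/mol barrier at ωB97M-V/def2-TZVP//B3LYP-D3(BJ)/def2-SVP in the gas phase, in electronic energy with zero-point energy, above the complex of the two partners. And enthalpy? Here you read a 28.9 kcal/mol barrier at ωB97M-V/def2-TZVP//B3LYP-D3(BJ)/def2-SVP in the gas phase, in enthalpy, above the complex of the two partners.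

The next kind is the one that enters the rate constant of a step: the reversible work of carrying the starting state up to the saddle point at fixed temperature and pressure. In the calculation this step has a 33.0 kcal/mol barrier at ωB97M-V/def2-TZVP//B3LYP-D3(BJ)/def2-SVP in the gas phase, in free energy (harmonic, 1 atm), above the complex of the two partners. Can the low modes be treated another way? They can, and the saddle point then has a 31.8 kcal/mol barrier at ωB97M-V/def2-TZVP//B3LYP-D3(BJ)/def2-SVP in the gas phase, in free energy (low modes after Grimme, 1 atm), above the complex of the two partners.

One choice remains, the standard state. Switch it, and the harmonic treatment gives a 33.0 kcal/mol barrier at ωB97M-V/def2-TZVP//B3LYP-D3(BJ)/def2-SVP in the gas phase, in free energy (harmonic, 1 M), above the complex of the two partners. Switch it for the low-mode treatment too, and you have a 31.8 kcal/mol barrier at ωB97M-V/def2-TZVP//B3LYP-D3(BJ)/def2-SVP in the gas phase, in free energy (low modes after Grimme, 1 M), above the complex of the two partners.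

Where does the step lead? The step shows a -45.4 kcal/mol reaction energy at ωB97M-V/def2-TZVP//B3LYP-D3(BJ)/def2-SVP in the gas phase, in electronic energy, between the minima at the two ends of the path. The calculation also has a -50.1 kcal/mol reaction energy at B3LYP-D3(BJ)/def2-SVP in the gas phase, in electronic energy, between the minima at the two ends of the path.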